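The first thought on seeing `Cl/[CH:2]=[CH:7]/[CH:1]=[CH2:9].FC[CH:4]=[O:5]>>FC[C@H:4]1[CH2:9][CH:1]=[CH:7][C@H:2](Cl)[O:5]1` is of a carbonyl group meeting a chlorinated diene. As drawn, from left to right, this step is a hetero-Diels-Alder reaction of a diene with a heterodienophile. Partner A is `[CH2:9]=[CH:1]/[CH:7]=[CH:2]/Cl`, which bears C1, C2, C7 and C9, and partner B is `[O:5]=[CH:4]CF`, which bears C4 and O5.

The drawing settles what must change. The product `FC[C@H:4]1[CH2:9][CH:1]=[CH:7][C@H:2](Cl)[O:5]1` is a six-membered ring with O5 as its one oxygen, C2 bearing the chlorine and C4 bearing the fluoromethyl group. Two new bonds close that ring, C9-C4 and C2-O5. C1-C7 rises to a double bond, and C9-C1, C7-C2 and C4-O5 each drop to a single bond. The transition state treated here is exo, and in it the reacting atoms form a ring of six atoms.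

The forecaster reasoned that a carbonyl group lacking strong activation should react sluggishly with a simple diene. It reasoned that both partners carry only modest polarizing substituents. The fluoromethyl group was thought to help somewhat by lowering the acceptor orbital of the carbonyl group. The chlorine was thought to leave the diene only mildly activated. Bringing two molecules together should also cost entropy, and the forecaster put a figure on the free energy barrier from these considerations.

For the geometry, the forecaster expected C9 to attack the electrophilic carbon C4 as the nucleophilic end of the diene. That bond should be the developed one at the saddle point. The forecaster expected C2-O5 to stay long, because the oxygen lone pair should be a poor donor toward an already electron-rich terminus. Chlorine should also stabilize positive character developing on C2, which should allow that bond to remain stretched. The forecaster concluded that the transition state should be central, with one bond developed and the other loose.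

The energies are the place to start. Energies are given in free energy (low modes after Grimme, 1 atm) at ωB97M-V/def2-TZVP//B3LYP-D3(BJ)/def2-SVP in the gas phase and a barrier is counted from the separated molecules, unless something else is named. One way into the height of the saddle point is to take it apart into its two molecules and the contact between them, and there the 23.8 kcal/mol of electronic energy to distort partner A, the 15.7 kcal/mol of electronic energy to distort partner B and the electronic interaction energy of -22.1 kcal/mol between them add up to the barrier of 17.4 kcal/mol in electronic energy above the separated molecules at B3LYP-D3(BJ)/def2-SVP in the gas phase. Between the two molecules, the electronic distortion energy of partner B at B3LYP-D3(BJ)/def2-SVP in the gas phase, 15.7 kcal/mol, is smaller than that of partner A, 23.8 kcal/mol. The medium offers a further check. At B3LYP-D3(BJ)/def2-SVP, in electronic energy, the SMD (solvation model based on density) continuum model of acetonitrile in place of the gas phase moves the barrier, counted from the separated molecules, by 0.5 kcal/mol: the two values count as about the same. The same check with a second continuum model runs like this: at B3LYP-D3(BJ)/def2-SVP, in electronic energy, the SMD (solvation model based on density) continuum model of toluene in place of the gas phase moves the barrier, counted from the separated molecules, by 0.3 kcal/mol: the two values count as about the same. Now the free energy, the quantity the forecast addressed. Level after level on the same structures (the saddle point and the minima on both sides, from B3LYP-D3(BJ)/def2-SVP), the barrier in free energy (low modes after Grimme, 1 atm) above the separated molecules in the gas phase reads 33.3 kcal/mol at B3LYP-D3(BJ)/def2-SVP, 32.7 kcal/mol at B3LYP-D3(BJ)/6-31G(d), 31.4 kcal/mol at PBE0-D3(BJ)/def2-SVP, 37.1 kcal/mol at ωB97X-D/def2-SVP and 38.8 kcal/mol at ωB97M-V/def2-TZVP. The blind forecast of 31.0 kcal/mol for the barrier in free energy (low modes after Grimme, 1 atm) above the separated molecules at ωB97M-V/def2-TZVP//B3LYP-D3(BJ)/def2-SVP in the gas phase turned out 7.8 kcal/mol too low. For the whole step, from the two molecules to the ring, the calculation arrives at a reaction energy of -14.7 kcal/mol at ωB97M-V/def2-TZVP//B3LYP-D3(BJ)/def2-SVP in the gas phase, in free energy (low modes after Grimme, 1 atm), between the separate, relaxed molecules of the two sides.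

The geometry comes next, and the ring supplies the reference values: the path ends with C9-C4 measuring 1.52 Å at the product end of the path and C2-O5 measuring 1.37 Å. The optimised saddle point has C9-C4 measuring 1.98 Å at the transition state. The forecast of 2.05 Å for C9-C4 turned out 0.07 Å too long, which counts as a hit. For the other forming bond, the same geometry has C2-O5 measuring 2.13 Å. The forecast of 2.38 Å for C2-O5 turned out 0.25 Å too long.

Lengths are one measure of the bonding, and the electron distribution gives another. Bond orders are Wiberg bond orders in the IAO basis and charges are IAO charges, at B3LYP-D3(BJ)/def2-SVP. The two forming bonds carry a C9-C4 bond order of 0.50 at the transition state and a C2-O5 bond order of 0.29. Along the four-carbon chain, the structure has a C1-C7 bond order of 1.42, a C9-C1 bond order of 1.39 and a C7-C2 bond order of 1.46. The carbonyl group of the aldehyde stands at a C4-O5 bond order of 1.43. Between the molecules, partner A has given up 0.24 e of charge at the transition state, and partner B has taken up 0.24 e of charge at the transition state. Along the path the bonds change in one stage, with a synchronicity of 0.71 at the transition state. Measured against the ring, C9-C4 has covered 50% of the way to its product bond order at the transition state, and C2-O5 has covered 27% of the way to its product bond order. On average the two forming bonds stand at 38% of their change in bond order. The blind forecast that the transition state would be central does not hold: this is an early transition state.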